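Take the step as drawn: `C[C:4]#[N+:1][CH-:9]/[CH:5]=[C:3](/c1cccc(C(F)(F)F)c1)[CH3:2]>>C/[CH:4]=[N:1]/[CH:9]=[CH:5]\[C:3](c1cccc(C(F)(F)F)c1)=[CH2:2]`. C4 carries a methyl group and a triple bond to N1, which bears the formal positive charge. C9, next to N1, bears the formal negative charge and one hydrogen, and it is joined to C5. C3 holds three things: the double bond to C5, a benzene ring with a trifluoromethyl group meta to that attachment, and the methyl carbon C2, which holds H2. The chain runs from C2 through C3, C5, C9 and N1 to C4. H2-C2 breaks and H2-C4 forms. C2-C3 rises to a double bond, C5-C9 rises to a double bond, C3-C5 drops to a single bond, and N1-C4 drops to a double bond. The product as drawn carries no formal charges. As drawn, from left to right, this step is a [1,6] shift of hydrogen from a methyl group, cis to the dipole on the far carbon of the vinyl group, to the nitrile carbon of a C-vinyl nitrile ylide, giving a 2-azatriene.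

What has to be known before anyone quotes a height for this step? How high does H2 have to climb? What kind of energy is that height told in? And from which point does the count begin? A careful reader wants the terms fixed at the outset: here the level is ωB97M-V/def2-TZVP//B3LYP-D3(BJ)/def2-SVP in the gas phase, energies are told in electronic energy and a barrier is measured from the reactant at its lowest located minimum, save where something else is named.

On that footing the step carries a 13.9 kcal/mol barrier in electronic energy above the reactant at its lowest located minimum at ωB97M-V/def2-TZVP//B3LYP-D3(BJ)/def2-SVP in the gas phase. Does that figure cover everything the molecule has at the saddle point? It counts the electronic energy alone, and the molecule also vibrates. With zero-point energy included, the step shows an 11.7 kcal/mol barrier in electronic energy with zero-point energy above the reactant at its lowest located minimum at ωB97M-V/def2-TZVP//B3LYP-D3(BJ)/def2-SVP in the gas phase. Next in line is enthalpy, where the step stands at a 10.7 kcal/mol barrier in enthalpy above the reactant at its lowest located minimum at ωB97M-V/def2-TZVP//B3LYP-D3(BJ)/def2-SVP in the gas phase. And free energy? The calculation puts the step at a 13.3 kcal/mol barrier in free energy (harmonic, 1 atm) above the reactant at its lowest located minimum at ωB97M-V/def2-TZVP//B3LYP-D3(BJ)/def2-SVP in the gas phase. Going from electronic energy to free energy (harmonic, 1 atm) at B3LYP-D3(BJ)/def2-SVP in the gas phase moves the barrier, counted from the reactant at its lowest located minimum, by 0.6 kcal/mol: the two values count as about the same.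

That free energy treats every vibration as harmonic, and a sceptic asks what happens to the soft ones. The treatment of low modes after Grimme gives each vibration an entropy between that of a harmonic oscillator and that of a free rotor, closer to the rotor the softer the vibration, while zero-point energy and enthalpy stay harmonic. With that treatment the step has a 12.9 kcal/mol barrier in free energy (low modes after Grimme, 1 atm) above the reactant at its lowest located minimum at ωB97M-V/def2-TZVP//B3LYP-D3(BJ)/def2-SVP in the gas phase.

The standard state is the remaining thing to vary among the kinds of energy. Harmonic vibrations at the other standard state give a 13.3 kcal/mol barrier in free energy (harmonic, 1 M) above the reactant at its lowest located minimum at ωB97M-V/def2-TZVP//B3LYP-D3(BJ)/def2-SVP in the gas phase. The treatment after Grimme at that state gives a 12.9 kcal/mol barrier in free energy (low modes after Grimme, 1 M) above the reactant at its lowest located minimum at ωB97M-V/def2-TZVP//B3LYP-D3(BJ)/def2-SVP in the gas phase.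

One question stays open: from where is the climb counted? Every barrier so far starts from the reactant at its lowest located minimum. The path itself begins at a minimum of its own, a starting point in its own right. Counted from there, the step shows an 11.9 kcal/mol barrier in electronic energy above the minimum at the reactant end of the path at ωB97M-V/def2-TZVP//B3LYP-D3(BJ)/def2-SVP in the gas phase.

And where does the step lead? The step has a -24.4 kcal/mol reaction energy in electronic energy between the minima at the two ends of the path at ωB97M-V/def2-TZVP//B3LYP-D3(BJ)/def2-SVP in the gas phase. It also shows a -16.7 kcal/mol reaction energy in electronic energy between the minima at the two ends of the path at B3LYP-D3(BJ)/def2-SVP in the gas phase.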